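`c1c([n:3][c:2]2[c:4](-[c:6]3[cH:10]ccc4[c:7]3[cH:5]ccc4)[cH:8]ccc2c1C(=O)O)C(O)=O`

A quinoline and a naphthalene make up this molecule, and a single bond, C6-C4, joins them: `c1c([n:3][c:2]2[c:4](-[c:6]3[cH:10]ccc4[c:7]3[cH:5]ccc4)[cH:8]ccc2c1C(=O)O)C(O)=O`. Carboxylic acid groups occupy the nitrogen ring of the quinoline, one on the carbon bonded to N3 and the other on the carbon across the ring from N3. The moving part is the bond C6-C4, every other bond stays in place, and the start and the end carry the same drawing. The step is the passage of two joined aromatic rings through a common plane. Of the four atoms beside the axis, C7 belongs to a fused ring, C10 bears a hydrogen, C2 belongs to a fused ring and C8 bears a hydrogen. The labels complete the neighbourhood: H5 sits on the carbon bonded to C7, in the second ring of the naphthalene, H8 sits on C8, H10 sits on C10, and N3 is bonded to C2. The drawing gives these connections and leaves the shape open. Which atoms meet during the passage? How far do the rings turn towards one plane, how tight do the contacts become, and how much energy does the passage cost? Do the start and the end lie level? The source of both geometries and energies is a neural network potential, OrbMol v2. In the flat form C7 lines up with C8, and C10 with C2. A second flat form, C7 beside C2, was left out. The twist of one ring against the other moves from about 65° through 13° at the top of the barrier to about 65°. The torsion C7-C6-C4-C2 measures 163° at the top of the barrier. Where C7 passes C8, H5···H8 closes to 1.63 Å at the top of the barrier, and where C10 passes C2, H10···N3 closes to 2.05 Å at the top of the barrier. C6-C4 is 1.49 Å in the starting form, 1.51 Å at the top of the barrier and 1.49 Å in the final form. The potential stands in for ωB97M-V in def2-TZVPD. The angle C6-C4-C2 reads 123° at the top of the barrier, against 120° in the starting form and 120° in the final form. The scale is gas-phase electronic energy, from the starting form, where nothing else is named. The path crosses a saddle point 21.1 kcal/mol above the start in electronic energy and carries a barrier of 22.0 kcal/mol in free energy at 298 K, low modes treated after Grimme. The path was traced from a single initial conformer. The end lies at 0.1 kcal/mol in electronic energy against the start, which counts as level. In free energy at 298 K, end minus start is 0.1 kcal/mol.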